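I look at `C[C@@H:4](N)[C:3](=O)/[CH:5]=[CH:6]\O` beside `C[C@@H:4](N)[C@@H:6](O)[CH:5]=[C:3]=O` and retell what a forecaster, shown only these drawings, made of them. The forecaster reasoned that a saturated carbon has to change its partner within a three-carbon unit. It reasoned that such a carbon would be bound only weakly to both ends at once. That was its first thought, and I keep it in mind.

Now my own reading of the drawings. C4 carries a methyl group and an amino group. In the reactant C4 is bonded to the carbonyl carbon C3. In the product C4 is bonded to C6, the carbon with the hydroxyl group. So C4-C3 breaks and C4-C6 forms. C3-C5 rises to a double bond. C6-C5 drops to a single bond. The reacting atoms C4, C3, C5 and C6 make a ring of four atoms at the saddle point. One molecule stands on each side.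

Back to the forecaster. It argued that the bonding in a bridge over three atoms should be poor, and it expected a demanding shift of an alkyl group. It thought the amino group on C4 could take up positive character there, and it thought the hydroxyl group on C6 would ease the new bond. To the forecaster these helpers should soften the climb only a little. The forecaster judged the ketene side to be the less stable one, so it expected the product to stand above the reactant. The forecaster inferred that the transition state should therefore look like the product. It pictured the old bond as mostly gone and the new one as well made, and it guessed that the forming bond would be the shorter of the two.

I turn to the geometry. The calculation gives lengths of 2.33 Å for C4-C6 and 2.25 Å for C4-C3 at the transition state. I want bond orders next, and I fix their meaning: the charges are IAO charges and the bond orders are of Wiberg's kind, in the IAO basis, at B3LYP-D3(BJ)/def2-SVP on the data set's geometries. The calculation gives a bond order of 0.31 for C4-C6 at the transition state and a bond order of 0.34 for C4-C3. On how far each has changed: C4-C6 has made 32% of its change in bond order, and C4-C3 has made 64% of its change in bond order. On the pair as a whole: the two forming and breaking bonds have made 48% of their change in bond order on average. The two bonds drawn as changing between single and double come out with a bond order of 1.47 for C3-C5 and a bond order of 1.22 for C6-C5. For the migrating carbon the calculation gives a charge of -0.14 e on C4.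

Now I need energies. A convention comes with them: unless something else is named, an energy here is an electronic energy at B3LYP-D3/TZVP in the gas phase, and a barrier is counted from the reactant as the data set optimised it on its own. The saddle point and the energies, at B3LYP-D3/TZVP, come from the RGD1 data set, which assigned the saddle point to this reaction with a trained classifier and reports no path followed from it at a DFT level; ours, on the data set's geometries, are the bond orders and charges, at B3LYP-D3(BJ)/def2-SVP. The calculation gives a 69.4 kcal/mol barrier in electronic energy at B3LYP-D3/TZVP in the gas phase (above the reactant as the data set optimised it on its own). For the balance of the two sides it gives a reaction energy in electronic energy at B3LYP-D3/TZVP in the gas phase (between the molecules of the two sides, each as the data set optimised it on its own) that comes to 4.6 kcal/mol. For the way back it gives a 64.8 kcal/mol reverse barrier in electronic energy at B3LYP-D3/TZVP in the gas phase (above the product as the data set optimised it on its own).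

I go through the items one by one. On the barrier: the blind forecast of 52.0 kcal/mol for the barrier in electronic energy at B3LYP-D3/TZVP in the gas phase (above the reactant as the data set optimised it on its own) was 17.4 kcal/mol too low. On the look of the saddle point: the blind forecast that the transition state would be late does not hold: this is a central transition state. On the forming bond: the blind forecast of 2.05 Å for C4-C6 at the transition state was 0.28 Å too short. On the breaking bond: the forecast of 2.20 Å for C4-C3 was 0.05 Å too short, which counts as a hit.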